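The bonds to be made and broken are read off, by atom label, from the reaction as drawn: `[CH2:1]=[S+:8][O-:5].CC/[CH:6]=[CH:3]/C=O>>CC[C@@H:6]1[O:5][S:8][CH2:1][C@H:3]1C=O`. The step drawn here, read from left to right, is a 1,3-dipolar cycloaddition of a sulfine (a thiocarbonyl oxide) to an alkene. On the left stands the sulfine, whose methylene carbon C1 is double-bonded to S8, with a formal positive charge on S8 and a formal negative charge on O5. Its partner is an open-chain alkene with the double bond C3-C6: C3 carries a formyl group and one hydrogen, C6 an ethyl group and one hydrogen. On the right stands one neutral molecule, a saturated five-membered ring of O5, S8, C1, C3 and C6. Two bonds form: C1-C3 between the methylene carbon and the formyl-bearing carbon, O5-C6 between the oxygen and the ethyl-bearing carbon. C1-S8 drops to a single bond, and C3-C6 drops to a single bond. The formal charges are gone on this side, and C3 and C6 are stereocentres, each with its configuration as drawn. Electronic energies in the gas phase are used throughout; a reaction energy is the difference between the separate, relaxed molecules of the two sides; only the level of the energy changes: the geometries are those of B3LYP-D3(BJ)/def2-SVP. The reaction energy of this step is -34.7 kcal/mol at B3LYP/def2-SVP, -41.2 kcal/mol at B3LYP-D3(BJ)/def2-SVP, a shift of -6.5 kcal/mol. For this class (512 counted steps), the shift has its median at -9.6 kcal/mol; -11.6 kcal/mol to -7.4 kcal/mol holds eight of ten; this step, one of those counted, lies over that span. For a further step of this class, its reaction energy at B3LYP/def2-SVP less 9.6 kcal/mol stands for the one at B3LYP-D3(BJ)/def2-SVP, usually to within 2.2 kcal/mol, that span's farthest reach from its median; it is the shift's spread that the margin measures: how near either level comes to the true value is another matter. Worked on this step, -34.7 kcal/mol less 9.6 kcal/mol makes -44.3 kcal/mol, where B3LYP-D3(BJ)/def2-SVP gives -41.2 kcal/mol; the difference, 3.1 kcal/mol, is outside the margin.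

How often such an estimate holds was counted on some computed cases of the class; for further cases it may hold less often.

The def2-SVP basis is too small for the bonds of oxidised sulfur. B3LYP-D3(BJ)/def2-SVP puts this step's reaction energy too low: on the same geometries ωB97M-V/def2-TZVP gives -33.4 kcal/mol.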